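One bond to make, one bond to break: in `C1CCC(C[C:1](=[O:3])[CH2:6][SiH3:8])C1>>C1CCC(C[C:1]([O:3][SiH3:8])=[CH2:6])C1`, Si8-O3 forms and Si8-C6 breaks. As drawn, from left to right, this step is a 1,3-shift of a silyl group from carbon to oxygen.

I read the rest off the drawing. On the left, the silyl group is bonded to C6, and C6 is bonded to the carbonyl carbon C1. On the right, the silyl group is bonded to O3. C6-C1 rises to a double bond. C1-O3 drops to a single bond. C6 keeps its two hydrogens. The five-membered carbon ring and the methylene link to C1 are drawn alike on both sides. So the silicon atom has to get from C6 to O3, across C1.

Now I put down what is open. How high is the saddle point between these two structures? How far does that number differ from level to level? And what separates the two ends of the step?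

I fix the structures next. The saddle point and the minima on both sides were optimised at B3LYP-D3(BJ)/def2-SVP in the gas phase. Every other level is a single point on those structures. Unless something else is named, an energy here is an electronic energy at B3LYP-D3(BJ)/def2-SVP in the gas phase, and a barrier is counted from the reactant at its lowest located minimum.

I want the shifts before any barrier, one functional after another, and one basis set after another within each. I begin with the dispersion term. At B3LYP-D3(BJ)/def2-SVP, in electronic energy, the D3(BJ) dispersion term lowers the barrier, counted from the reactant at its lowest located minimum, by 1.6 kcal/mol. Now the single points. Going from B3LYP-D3(BJ)/def2-SVP to B3LYP/6-31G(d)//B3LYP-D3(BJ)/def2-SVP, in electronic energy in the gas phase, raises the barrier, counted from the reactant at its lowest located minimum, by 1.3 kcal/mol. The next name on my list comes with two basis sets. Going from B3LYP-D3(BJ)/def2-SVP to M06-2X/6-31G(d)//B3LYP-D3(BJ)/def2-SVP, in electronic energy in the gas phase, moves the barrier, counted from the reactant at its lowest located minimum, by 0.8 kcal/mol, which counts as about the same. I take its second basis set. Going from B3LYP-D3(BJ)/def2-SVP to M06-2X/6-311+G(d,p)//B3LYP-D3(BJ)/def2-SVP, in electronic energy in the gas phase, moves the barrier, counted from the reactant at its lowest located minimum, by 1.0 kcal/mol, which counts as about the same. One level remains. Going from B3LYP-D3(BJ)/def2-SVP to ωB97X-D/6-311+G(d,p)//B3LYP-D3(BJ)/def2-SVP, in electronic energy in the gas phase, raises the barrier, counted from the reactant at its lowest located minimum, by 2.9 kcal/mol.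

Now the barriers themselves, in the same order. The calculation starts me with a 31.8 kcal/mol barrier at B3LYP-D3(BJ)/def2-SVP in the gas phase, in electronic energy, above the reactant at its lowest located minimum. For this saddle point I then write down a 33.4 kcal/mol barrier at B3LYP/def2-SVP//B3LYP-D3(BJ)/def2-SVP in the gas phase, in electronic energy, above the reactant at its lowest located minimum. Next on my list stands a 33.1 kcal/mol barrier at B3LYP/6-31G(d)//B3LYP-D3(BJ)/def2-SVP in the gas phase, in electronic energy, above the reactant at its lowest located minimum. I note a 31.0 kcal/mol barrier at M06-2X/6-31G(d)//B3LYP-D3(BJ)/def2-SVP in the gas phase, in electronic energy, above the reactant at its lowest located minimum. Beside it I note a 32.8 kcal/mol barrier at M06-2X/6-311+G(d,p)//B3LYP-D3(BJ)/def2-SVP in the gas phase, in electronic energy, above the reactant at its lowest located minimum. The list of barriers closes with a 34.7 kcal/mol barrier at ωB97X-D/6-311+G(d,p)//B3LYP-D3(BJ)/def2-SVP in the gas phase, in electronic energy, above the reactant at its lowest located minimum.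

One question is left: what separates `C=C(CC1CCCC1)O[SiH3]` from `O=C(C[SiH3])CC1CCCC1`? I keep the same order of levels. The two ends of the step carry a -4.9 kcal/mol reaction energy at B3LYP-D3(BJ)/def2-SVP in the gas phase, in electronic energy, between the reactant and the product, each at its lowest located minimum. I write down a -5.2 kcal/mol reaction energy at B3LYP/def2-SVP//B3LYP-D3(BJ)/def2-SVP in the gas phase, in electronic energy, between the reactant and the product, each at its lowest located minimum. Next stands a -3.9 kcal/mol reaction energy at B3LYP/6-31G(d)//B3LYP-D3(BJ)/def2-SVP in the gas phase, in electronic energy, between the reactant and the product, each at its lowest located minimum. I note a -5.8 kcal/mol reaction energy at M06-2X/6-31G(d)//B3LYP-D3(BJ)/def2-SVP in the gas phase, in electronic energy, between the reactant and the product, each at its lowest located minimum. Beside it I note a -5.9 kcal/mol reaction energy at M06-2X/6-311+G(d,p)//B3LYP-D3(BJ)/def2-SVP in the gas phase, in electronic energy, between the reactant and the product, each at its lowest located minimum. My list closes with a -1.4 kcal/mol reaction energy at ωB97X-D/6-311+G(d,p)//B3LYP-D3(BJ)/def2-SVP in the gas phase, in electronic energy, between the reactant and the product, each at its lowest located minimum.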